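Start with the groups at the reacting atoms in `C[N+:7](C)([CH2:5][C:1](CC#N)=[CH2:2])[O-:3]>>C[N:7](C)[O:3][CH2:2][C:1](CC#N)=[CH2:5]`. As drawn, from left to right, this step is a [2,3]-Meisenheimer rearrangement of an allylic amine oxide. Now read the reactant with me. What sits on N7? You see two methyl groups, O3 and the methylene carbon C5; N7 carries the formal positive charge and O3 the formal negative one. What stands beside C5? That is C1, and C1 has two other partners: the terminal methylene carbon C2, joined to it by the double bond, and a methylene group that carries the cyano group. Which bonds must change? Compare the two ends of the carbon chain C5, C1 and C2. The C2-O3 bond forms, and the C5-N7 bond breaks. What becomes of the double bond? C2-C1 drops to a single bond, and C1-C5 rises to a double bond. In the product, you find C5 as the terminal methylene carbon and C2 as a methylene carbon bearing O3, with neither formal charge left on N7 or O3. Measured from the reactant at its lowest located minimum, the two barriers share one level, B3LYP-D3(BJ)/def2-SVP in the gas phase, which also gave geometries and harmonic frequencies; in this class one molecule passes through the saddle point. Zero-point energy is what a molecule's vibrations keep at absolute zero; a barrier takes in its change from starting point to saddle point. For this step the calculation gives 14.8 kcal/mol in electronic energy and 13.1 kcal/mol with zero-point energy: its correction is -1.7 kcal/mol. Over 91 counted steps of the class: a median correction of -1.5 kcal/mol, -1.9 kcal/mol to -0.9 kcal/mol for four in five; this step's correction lies inside that range. For a further step of the class: its electronic barrier less 1.5 kcal/mol, margin 0.6 kcal/mol: enough in at least four of five counted steps. For this step the median correction gives 13.3 kcal/mol, the computed barrier 13.1 kcal/mol: a gap of 0.2 kcal/mol, inside the margin. On the same geometries the more reliable ωB97M-V/def2-TZVP gives this step an electronic barrier of 24.2 kcal/mol.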